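`C=CC[N:8]=[N+:5]=[N-:2].O=[N+]([O-])[C:6]1=[CH:3]CCC1>>C=CC[N:8]1[N:5]=[N:2][C@H:3]2CCC[C@@:6]12[N+](=O)[O-]`

`COC[N:8]=[N+:5]=[N-:2].O=[N+]([O-])[C:6]1=[CH:3]CCC1>>COC[N:8]1[N:5]=[N:2][C@@H:3]2CCC[C@:6]12[N+](=O)[O-]`

The two reactions shown share their class: either one, taken from left to right as drawn, is a 1,3-dipolar cycloaddition of an azide to an alkene.

Same in both: the left-hand side holds two separate molecules, an organic azide with the nitrogen chain N8, N5, N2, and nitrocyclopentene, whose ring double bond joins C6, the carbon bearing the nitro group, to C3, which carries a hydrogen. The right-hand side holds one molecule. Two bonds are new there, N8-C6 and N2-C3, and they close a five-membered ring of N8, N5, N2, C3 and C6, fused to the carbon ring along C6-C3. N8-N5 drops to a single bond. C6-C3 drops to a single bond as well. The formal charges on N5 and N2 are gone.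

The one change between the members is the group on N8. In the allyl member that is the allyl group: a methylene bonded to N8, ending in a carbon-carbon double bond further off. In the methoxymethyl member it is the methoxymethyl group: a methylene bonded to N8, with an oxygen and then a methyl further off. On the left-hand side the group sits directly on the azide's N8, an atom whose bonds change. On the right-hand side it sits on that same atom, now a ring nitrogen, and the nitro group stands next door on C6.

Neither the kind of energy nor the medium changes: each number is an electronic reaction energy in the gas phase; lower means further towards the negative; at 1.0 kcal/mol or less apart, two reaction energies are too close to call; a reaction energy is, for both members, the difference between the separate, relaxed molecules of the two sides, left-hand side subtracted from right-hand side; structures are not part of the comparison: reactants and products are those optimised at B3LYP-D3(BJ)/def2-SVP for both levels.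

Taken at B3LYP/def2-SVP, the reaction energy is -23.8 kcal/mol in the allyl member's case and -25.5 kcal/mol in the methoxymethyl member's: the methoxymethyl member is lower in reaction energy by 1.7 kcal/mol.

At B3LYP-D3(BJ)/def2-SVP, -33.6 kcal/mol is computed as the reaction energy of the allyl member, -35.5 kcal/mol as that of the methoxymethyl member; the difference comes to 1.9 kcal/mol, and the lower value belongs to the methoxymethyl member.

Run the methoxymethyl member's reaction forwards and the allyl member's backwards, on paper: the energy of that exchange is the methoxymethyl member's reaction energy less the allyl member's.

As the level changes, the allyl member's reaction energy shifts by -9.8 kcal/mol, the methoxymethyl member's by -10.0 kcal/mol; the difference between the two changes by 0.2 kcal/mol, from -1.7 kcal/mol to -1.9 kcal/mol.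

For this class the count runs over 490 pairs, which draw on 505 reactions: the median sizes are 7.2 kcal/mol for the shift of a reaction energy and 0.7 kcal/mol for the change of a difference; in eight pairs out of ten the change stays at 1.2 kcal/mol or less; 353 pairs can be ranked at B3LYP/def2-SVP, and at B3LYP-D3(BJ)/def2-SVP the ranking is unchanged in 310, reversed in none and lost, as too close, in 43; this pair is part of that count.

Looking ahead to the next pair of this class, take the difference at B3LYP-D3(BJ)/def2-SVP to be its value at B3LYP/def2-SVP: within 1.2 kcal/mol of that value eight times out of ten; of the 353 ranked pairs the ranking survives in 310; single reaction energies are shifted at least twice as much, 7.2 kcal/mol against 0.7 kcal/mol in the median; the counts compare one setting with the other and give no verdict on either level.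

This pair: a change of 0.2 kcal/mol in the difference, within the 1.2 kcal/mol that covers eight pairs in ten; and the methoxymethyl member keeps the lower reaction energy from B3LYP/def2-SVP to B3LYP-D3(BJ)/def2-SVP.

How often such an estimate holds was counted on some computed cases of the class; for further cases it may hold less often.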